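Bonds to make and break, in `C[BH-:1](C)/[O+:5]=[CH:6]/Cc1cccc(C#N)c1>>C[B:1](C)[O:5][CH2:6]Cc1cccc(C#N)c1`: H1-C6 has to form and B1-H1 has to break. The step drawn here, read from left to right, is a hydride shift from boron to carbon in the Lewis adduct of a borane and a carbonyl compound.

The reactant is one molecule, neutral overall, with a formal negative charge on B1 and a formal positive charge on O5. B1 has four neighbours: two methyl groups, H1 and O5. The borane half is dimethylborane, with H1 as its hydrogen. O5 is the carbonyl oxygen, joined to C6 by a double bond as drawn. The carbonyl half is an aldehyde: C6 bears one hydrogen of its own and a methylene group, and that methylene links it to a benzene ring. The ring carries a cyano group meta to the methylene. Neither the ring nor the cyano group holds a reacting atom, and the two methyl groups on B1 appear unchanged on both sides of the arrow. B1 and C6 are both bonded to O5, and H1 passes from B1 to C6, the two atoms that share that neighbour. C6-O5 drops to a single bond.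

New in the product is the H1-C6 bond: C6 now bears two hydrogens, the methylene group and O5. B1 has three neighbours, the two methyl groups and O5, and O5 holds B1 and C6 by single bonds. The formal charges are gone.

Counted from the reactant at its lowest located minimum: electronic energies, gas phase, geometries from B3LYP-D3(BJ)/def2-SVP throughout. This step's barrier is 10.7 kcal/mol at B3LYP-D3(BJ)/def2-SVP and 10.0 kcal/mol at B3LYP-D3(BJ)/def2-TZVP: it moves by -0.7 kcal/mol. Over 151 steps of the class, computed alike, that change has a median of -0.8 kcal/mol; its middle eight tenths run from -1.3 kcal/mol to -0.3 kcal/mol: this step lies inside that span. Add the class's median to a barrier at B3LYP-D3(BJ)/def2-SVP: in eight of ten or more of these steps the sum lay within 0.5 kcal/mol of the barrier at B3LYP-D3(BJ)/def2-TZVP; on a next step of the class allow for as much. On this step itself 10.7 kcal/mol with the median added gives 9.9 kcal/mol, 0.1 kcal/mol from the 10.0 kcal/mol at B3LYP-D3(BJ)/def2-TZVP: within that allowance; without the median added the miss is 0.7 kcal/mol; this step is itself among the 151 steps counted.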